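Start with the two partners as drawn. In `[CH2:3]=[S+:1][O-:9]` a sulfur atom, S1, carries a formal positive charge and sits in the middle of a three-atom chain. On one side is a methylene end, C3, held by a double bond. On the other side is an oxygen, O9, with a formal negative charge. In `CO[CH:6]=[CH2:4]` there is a carbon-carbon double bond with two different ends. C6 carries a methoxy group and one hydrogen, and C4 is a methylene end with hydrogens alone.

The product `CO[C@H:6]1[O:9][S:1][CH2:3][CH2:4]1` shows what has to happen. Nothing leaves: every atom of both partners is still there. C3 is now bonded to C4, and O9 is bonded to C6. A ring of five atoms has closed, made up of one sulfur, one oxygen and three carbons. The methoxy group stays on C6, and that carbon ends up carrying two oxygens, O9 in the ring and the oxygen of the methoxy group.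

Two bonds form, C3-C4 and O9-C6. C3-S1 drops to a single bond, and so does C4-C6. The calculation has the exo transition state, with the reacting atoms in a ring of five atoms.

That leaves several things open. How high is the barrier to closing this ring? Where along the path does the transition state lie? And do C3-C4 and O9-C6 change together, or one after the other?

Two conventions are needed to follow this. Unless something else is named, an energy here is an electronic energy at B3LYP-D3(BJ)/def2-SVP in the gas phase, and a barrier is counted from the complex of the two partners. Also, by bond order is meant the Wiberg bond order in the IAO basis, by charge the IAO charge.

The place to begin is the reactant end, with the gaps between C3 and C4 and between O9 and C6 in view. At 3% of the stretch of the path in which the bonds change the electronic energy at B3LYP-D3(BJ)/def2-SVP in the gas phase is 5.9 kcal/mol above the complex of the two partners, with C3-C4 at 2.66 Å (bond order 0.08), O9-C6 at 2.72 Å (0.05).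

Next comes the top of the climb. Where does it stand on the path? The transition state comes at 31% of the stretch of the path in which the bonds change, and judged by how far the bond changes have come, the transition state is early. The climb to that point comes out as an 11.6 kcal/mol barrier in electronic energy above the complex of the two partners at B3LYP-D3(BJ)/def2-SVP in the gas phase. Beside it stands an 18.9 kcal/mol barrier in electronic energy above the complex of the two partners at ωB97M-V/def2-TZVP//B3LYP-D3(BJ)/def2-SVP in the gas phase.

Which of the two new bonds has come further at the top? At the transition state, C3-C4 is further along than O9-C6.

Now look at the same two gaps again on the product side of the top, and at the energy there. At 76% of the stretch of the path in which the bonds change the electronic energy at B3LYP-D3(BJ)/def2-SVP in the gas phase is 14.8 kcal/mol below the complex of the two partners, with C3-C4 at 1.56 Å (bond order 0.97), O9-C6 at 1.97 Å (0.61).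

How many stages does the path have? The path runs in one stage. Each new bond can be timed along that path. C3-C4 reaches half of its change at 36% of the stretch of the path in which the bonds change, and O9-C6 reaches half of its change at 64% of that stretch. As for the sequence, along the path O9-C6 lags behind C3-C4.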